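In the alkyne `CC[C:2]#[C:5]COC`, C2 carries an ethyl group and C5 a methoxymethyl group, and these two carbons share the triple bond. In `[F:7][C:6][F:4]`, C6 carries the fluorine atoms F4 and F7 and nothing else. The step as drawn is `[F:7][C:6][F:4].CC[C:2]#[C:5]COC>>CC[C:2]1=[C:5](COC)[C@@:6]1([F:7])[F:4]`. Two bonds form, C6-C2 and C6-C5, and C6 keeps both fluorine atoms. C2-C5 is a triple bond on the left and a double bond in the ring on the right.

As drawn, from left to right, this step is an addition of a singlet carbene to an alkyne (a cyclopropene forms).

From these structures alone, a forecaster reasoned that lone pairs on the fluorine atoms would donate into the empty orbital of C6. It reasoned that the carbene would have to give up part of this donation to accept electrons from the alkyne. The forecaster argued that this cost should appear in the barrier. It also thought alkynes less willing pi donors than alkenes.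

For the sequence of events, the forecaster pictured the empty orbital of C6 leaning toward the alkyne. Positive charge should then build on the alkyne carbon not yet bonded. The forecaster reasoned that the ethyl group should stabilise such a charge at C2. It reasoned that the oxygen of the methoxymethyl group should destabilise one at C5. The forecaster concluded that C6-C5 would change before C6-C2. The forecaster judged that an addition this strongly downhill should have an early transition state. A single stage with no intermediate was also expected.

Energies now enter the discussion: the level is B3LYP-D3(BJ)/def2-SVP in the gas phase and the energies are given in electronic energy, unless something else is named; a barrier is counted from the complex of the two partners. Statements on the bonds rest on one definition: by bond order is meant the Wiberg bond order in the IAO basis. The place to look is C6 and its distances to the two alkyne carbons: at 2% of the stretch of the path in which the bonds change the electronic energy at B3LYP-D3(BJ)/def2-SVP in the gas phase is 1.8 kcal/mol above the complex of the two partners, with C6-C2 at 2.53 Å (bond order 0.09), C6-C5 at 2.77 Å (0.08).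

Where on the path does the transition state lie? The transition state comes at 35% of the stretch of the path in which the bonds change. The blind forecast that the transition state would be early holds: judged by how far the bond changes have come at the transition state, 33% on average (under 40% early, over 60% late), the transition state is early; the per cent of the stretch says where it lies on the way, which is another measure.

How high is this saddle point? The calculation assigns it a barrier of 10.8 kcal/mol in electronic energy above the complex of the two partners at ωB97M-V/def2-TZVP//B3LYP-D3(BJ)/def2-SVP in the gas phase. The path's own profile has a barrier of 6.0 kcal/mol in electronic energy above the complex of the two partners at B3LYP-D3(BJ)/def2-SVP in the gas phase. The blind forecast of 13.0 kcal/mol for the barrier in electronic energy above the complex of the two partners at B3LYP-D3(BJ)/def2-SVP in the gas phase was 7.0 kcal/mol too high.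

Do C6-C2 and C6-C5 change in one movement or in sequence? C6-C2 reaches half of its change at 41% of the stretch of the path in which the bonds change, and C6-C5 reaches half of its change at 51% of that stretch. The blind forecast that C6-C5 would change before C6-C2 along the path has the numbers leaning against it: they put C6-C2 ahead, though not by enough on every measure for a firm call. As for the form of the profile, the forecast that the path would run in one stage holds: the path has a single stage.

Turning to C6 once more, at 74% of the stretch of the path in which the bonds change the electronic energy at B3LYP-D3(BJ)/def2-SVP in the gas phase is 3.5 kcal/mol below the complex of the two partners, with C6-C2 at 1.45 Å (bond order 1.00), C6-C5 at 2.06 Å (0.67). The point at 74% of that stretch is not the path's end: its energy stands 47.4 kcal/mol above the minimum at the product end of the path. The calculation gives a reaction energy in electronic energy between the minima at the two ends of the path at B3LYP-D3(BJ)/def2-SVP in the gas phase that comes to -50.9 kcal/mol.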